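`C/[C:8](O)=[C:5](\N)[CH:9]=[O:7]`

Four atoms carry every change in this step, and at the saddle point they form a ring of four: C8, C5, O7 and C9. Before any energy is quoted, it pays to ask what the drawn structures alone commit us to.

The reactant is `C/[C:8](O)=[C:5](\N)[CH:9]=[O:7]`. C8 bears a methyl group and a hydroxyl group and is doubly bonded to C5. C5 bears an amino group and the aldehyde carbon C9, which is doubly bonded to O7. The product is `C[C:8]1(O)[CH:9]2[O:7][C:5]21N`. Two bonds form: C8-C9 closes as a new bond, and C5-O7 closes as a new bond. C8-C5 drops to a single bond, and C9-O7 drops to a single bond. Nothing breaks outright. In the product C5 and C9 stay joined, so that bond is shared by two three-membered rings, one holding C8 and the other holding O7.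

What has to be known next? How high is the saddle point above the open-chain minimum? How much does the answer depend on the level named beside it? And where does the bicyclic minimum lie against the reactant?

A number means nothing until its convention is fixed: what follows is electronic energy at B3LYP-D3(BJ)/def2-SVP in the gas phase wherever nothing else is named, with each barrier counted from the minimum at the reactant end of the path. The saddle point and the minima on both sides were optimised there, and each other level is a single point on those structures.

At the level of the geometries the calculation finds a barrier in electronic energy above the minimum at the reactant end of the path at B3LYP-D3(BJ)/def2-SVP in the gas phase that comes to 80.7 kcal/mol. The product end of the same path comes with a reaction energy of 67.6 kcal/mol in electronic energy between the minima at the two ends of the path at B3LYP-D3(BJ)/def2-SVP in the gas phase.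

What remains when the dispersion correction is left off and the basis set is kept? The single points yield a barrier in electronic energy above the minimum at the reactant end of the path at B3LYP/def2-SVP//B3LYP-D3(BJ)/def2-SVP in the gas phase that comes to 80.1 kcal/mol. Set against the starting level, going from B3LYP-D3(BJ)/def2-SVP to B3LYP/def2-SVP//B3LYP-D3(BJ)/def2-SVP, in electronic energy in the gas phase, moves the barrier, counted from the minimum at the reactant end of the path, by 0.6 kcal/mol, which counts as about the same. For the product end, this level has a reaction energy of 66.6 kcal/mol in electronic energy between the minima at the two ends of the path at B3LYP/def2-SVP//B3LYP-D3(BJ)/def2-SVP in the gas phase.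

What does the next name in the series say, with its own basis set? Here the climb comes out as a barrier in electronic energy above the minimum at the reactant end of the path at M06-2X/def2-TZVP//B3LYP-D3(BJ)/def2-SVP in the gas phase that comes to 78.2 kcal/mol. As for the difference, going from B3LYP-D3(BJ)/def2-SVP to M06-2X/def2-TZVP//B3LYP-D3(BJ)/def2-SVP, in electronic energy in the gas phase, lowers the barrier, counted from the minimum at the reactant end of the path, by 2.4 kcal/mol. The bicyclic minimum is then placed by a reaction energy of 56.3 kcal/mol in electronic energy between the minima at the two ends of the path at M06-2X/def2-TZVP//B3LYP-D3(BJ)/def2-SVP in the gas phase.

One level is left to question. On the same structures it returns a barrier in electronic energy above the minimum at the reactant end of the path at ωB97M-V/def2-TZVP//B3LYP-D3(BJ)/def2-SVP in the gas phase that comes to 78.2 kcal/mol. Measured against the level of the geometries, going from B3LYP-D3(BJ)/def2-SVP to ωB97M-V/def2-TZVP//B3LYP-D3(BJ)/def2-SVP, in electronic energy in the gas phase, lowers the barrier, counted from the minimum at the reactant end of the path, by 2.5 kcal/mol. And the product end? Its answer is a reaction energy of 59.5 kcal/mol in electronic energy between the minima at the two ends of the path at ωB97M-V/def2-TZVP//B3LYP-D3(BJ)/def2-SVP in the gas phase.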